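`FC(F)(F)O[C@H:6]1[CH2:5][C:4](c2ccccc2)=[N:1]1>>FC(F)(F)O/[CH:6]=[N:1]/[C:4](c1ccccc1)=[CH2:5]`

`CC[C@@H:6]1[CH2:5][C:4](c2ccccc2)=[N:1]1>>CC/[CH:6]=[N:1]/[C:4](c1ccccc1)=[CH2:5]`

The pair shown is made of two reactions of a single class: from left to right as drawn, a four-electron ring opening of a 1-azetine each time.

One group is swapped between the two structures: C6 bears a trifluoromethoxy group in the trifluoromethoxy member and an ethyl group in the ethyl member. Each left-hand side is a four-membered ring of one nitrogen and three carbons. In that ring N1 is double-bonded to C4, C4 carries a phenyl group and is bonded to the methylene carbon C5, and C5 is bonded to C6, which is single-bonded to N1. Each right-hand side is an open chain with the atoms in the sequence C5, C4, N1, C6, where C5 is now a methylene end. The bond changes are the same for both members. C5-C6 breaks, and the ring is gone with it. C5-C4 rises to a double bond. N1-C6 rises to a double bond. C4-N1 drops to a single bond. The changed group stands directly on C6 on both sides of each reaction. On the left-hand side, C6 is the ring carbon at one end of the bond that breaks; on the right-hand side, it is the chain end double-bonded to N1. The trifluoromethoxy group is attached there through its oxygen, the ethyl group through its methylene carbon.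

One definition serves both members: right-hand side less left-hand side, taken between the reactant and the product, each at its lowest located minimum; reactants and products keep the structures optimised at B3LYP-D3(BJ)/def2-SVP, at whichever level their energy is computed; only the level changes; the reaction energies stay electronic and in the gas phase; lower means further towards the negative; at 1.0 kcal/mol or less apart, two reaction energies are too close to call.

Taken at B3LYP/def2-SVP, the reaction energy is -5.7 kcal/mol in the trifluoromethoxy member's case and -3.2 kcal/mol in the ethyl member's: the trifluoromethoxy member is lower in reaction energy by 2.5 kcal/mol.

The trifluoromethoxy member's reaction energy at B3LYP-D3(BJ)/def2-SVP amounts to -6.8 kcal/mol, the ethyl member's to -3.4 kcal/mol, so that the trifluoromethoxy member lies 3.4 kcal/mol lower.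

Run the ethyl member's reaction forwards and the trifluoromethoxy member's backwards, on paper: the energy of that exchange is the ethyl member's reaction energy less the trifluoromethoxy member's.

The trifluoromethoxy member's reaction energy shifts by -1.1 kcal/mol between B3LYP/def2-SVP and B3LYP-D3(BJ)/def2-SVP; the ethyl member's shifts by -0.2 kcal/mol; that takes the difference from +2.5 kcal/mol to +3.4 kcal/mol: a change of 0.9 kcal/mol.

Within the class (399 counted pairs from 336 reactions), signs aside, the median is 1.0 kcal/mol for a reaction energy's shift and 0.3 kcal/mol for a difference's change, and 0.7 kcal/mol bounds the change in eight pairs out of ten; ranking is possible at B3LYP/def2-SVP for 312 pairs: at B3LYP-D3(BJ)/def2-SVP the ranking comes out the same in 297, opposite in 1, too close to call in 14; this pair was itself counted.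

On a further pair from this class, no correction is applied: the difference at B3LYP/def2-SVP is taken over at B3LYP-D3(BJ)/def2-SVP, and eight times out of ten that misses by 0.7 kcal/mol or less; the lower member stays the lower in 297 of 312 pairs that can be ranked; one reaction energy alone shifts by 1.0 kcal/mol in the median, at least double the 0.3 kcal/mol of a difference; the accuracy of either level is not what these counts test.

The rule, applied to this pair, misses by 0.9 kcal/mol, outside the 0.7 kcal/mol allowed; at B3LYP/def2-SVP as at B3LYP-D3(BJ)/def2-SVP, the lower reaction energy belongs to the trifluoromethoxy member.

How often such an estimate holds was counted on some computed cases of the class; for further cases it may hold less often.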